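In `[H]/[N:4]=[N:7]/N(C)[O:8][CH2:3]O>>[H]/[N:4]=[N+:7](/N(C)[O-:8])[CH2:3]O`, C3-N7 forms and C3-O8 breaks. Sorted by what happens to the bonds, this step stands with steps that start from one molecule, from two public data sets, recomputed at one level, in which likewise a carbon-nitrogen bond forms and a carbon-oxygen bond breaks. In the steps of one class the same bonds change and the same ones share an atom; the members have at most 10 non-hydrogen atoms.

The reactant is a neutral open chain of seven non-hydrogen atoms with one branch. At one end stands N4, which bears the sole hydrogen on nitrogen and is joined by a double bond to N7. N7 is joined by a single bond to an unlabelled nitrogen, which bears a methyl group and O8. O8 is bonded to C3, a methylene carbon, and C3 carries a hydroxyl group, so the chain ends in a hydroxymethyl unit attached through oxygen. The reacting atoms are C3, O8 and N7. Beside its bond to O8, C3 has two hydrogens and the hydroxyl oxygen. O8 has two neighbours, C3 and the unlabelled nitrogen. N7 has two neighbours, N4 and that same nitrogen, so the two atoms between which C3 changes partners are both attached to one nitrogen. The product is again a single molecule, now with the hydroxymethyl group on N7. N7 has three neighbours and bears a formal positive charge. O8 keeps the unlabelled nitrogen as its one neighbour and bears a formal negative charge.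

In this class one molecule passes through the saddle point; level, geometries and harmonic frequencies: B3LYP-D3(BJ)/def2-SVP; an ideal gas, 298.15 K, 1 atm; barriers count from the minimum at the reactant end of the path. To the electronic barrier are added the changes in zero-point energy and thermal enthalpy and the entropy term, which is minus the temperature times the change in entropy. This step has an electronic barrier of 58.3 kcal/mol; in free energy it stands at 56.0 kcal/mol: a correction of -2.3 kcal/mol. A lone molecule gives up neither its translation nor much of its rotation on the way up, so the entropy term stays small: -0.1 kcal/mol. Counted over 111 of the class's steps, the correction has a median of -1.6 kcal/mol; the middle four fifths reach from -2.4 kcal/mol to -0.5 kcal/mol; the step told here lies inside that range. An estimate for a further step of the class: its electronic barrier with 1.6 kcal/mol taken off, give or take 1.1 kcal/mol; at least four counted steps in five bear that out. For this step the median correction gives 56.7 kcal/mol, the computed barrier 56.0 kcal/mol: a gap of 0.7 kcal/mol, inside the margin. B3LYP-D3(BJ)/def2-SVP puts this step's electronic barrier too low: on the same geometries ωB97M-V/def2-TZVP gives 66.5 kcal/mol.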